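`C/[CH:7]=[CH:10]/CC#N.N#Cc1cccc([C:1](=[O:2])[O:6][OH:5])c1>>C[C@@H:7]1[C@@H:10](CC#N)[O:5]1.N#Cc1cccc([C:1]([OH:2])=[O:6])c1`

`C/[CH:7]=[CH:10]/Cl.N#Cc1cccc([C:1](=[O:2])[O:6][OH:5])c1>>C[C@@H:7]1[C@@H:10](Cl)[O:5]1.N#Cc1cccc([C:1]([OH:2])=[O:6])c1`

Each of the two reactions drawn here, read from left to right, is an epoxidation of an alkene by a peracid (the Prilezhaev reaction).

The single change between the two drawings is the group on C10: a cyanomethyl group in the cyanomethyl member, a chlorine atom in the chloro member. Everything else is shared. In the cyanomethyl member the group is bound through its methylene carbon, and that carbon carries a cyano group; in the chloro member the chlorine is bound straight to C10. Each alkene has its double bond between C7 and C10, with a methyl group on C7.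

The oxidant is the same peracid in both: a benzene ring with a cyano group and, meta to it, a peroxy acid group. Keep the atoms straight here. C1 carries the carbonyl oxygen O2 and the peroxy oxygen O6; O6 is joined to O5, and O5 carries H5. The ring and its cyano group take no part in the bond changes as drawn.

Same bond changes in both members. O5 ends up on both alkene carbons: the C7-O5 and C10-O5 bonds form, and the O5-O6 bond breaks. H5 passes to O2: the O5-H5 bond breaks and the H5-O2 bond forms. C7-C10 drops to a single bond, C1-O2 drops to a single bond, and O6-C1 rises to a double bond. So the changed group sits directly on a reacting atom, one that takes up a new bond to O5.

The products are an epoxide, whose three-membered ring holds C7, C10 and O5, and a benzoic acid that keeps its cyano group, with O6 now the carbonyl oxygen and the former H5 on O2.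

Electronic energy and the level B3LYP-D3(BJ)/def2-SVP hold for every barrier here; a gap is called only where it is larger than 1.0 kcal/mol; one set of geometries, from the gas phase, serves both media; the two barriers have one kind of zero: the separated molecules.

The cyanomethyl member's barrier stands at 10.5 kcal/mol and the chloro member's at 11.5 kcal/mol in the gas phase: 1.0 kcal/mol apart, and so too close to call.

In a conductor-like polarizable continuum model of acetonitrile the calculation gives 8.7 kcal/mol for the cyanomethyl member and 10.1 kcal/mol for the chloro member: the cyanomethyl member has the lower one, by 1.4 kcal/mol.

Between the gas phase and the conductor-like model of acetonitrile the two barriers move by -1.8 kcal/mol (the cyanomethyl member) and -1.4 kcal/mol (the chloro member); taken as the chloro member's barrier less the cyanomethyl member's, the gap is +1.0 kcal/mol in the gas phase and +1.4 kcal/mol in the conductor-like model of acetonitrile, a move of 0.4 kcal/mol.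

With 539 pairs of 397 reactions of this class counted, the same change of medium moves a barrier by 1.7 kcal/mol in the median and a pair's gap by 0.5 kcal/mol, sizes without sign; eight of ten gaps move by 1.3 kcal/mol or less; where the gap is called in the gas phase, in 380 pairs, the order holds in the conductor-like model of acetonitrile in 320, turns in 3 and is too close to call in 57; the count holds this pair too.

Should a further pair of this class come up, the estimate of the gap in the conductor-like model of acetonitrile is the gap in the gas phase, to within 1.3 kcal/mol in eight cases of ten; a single barrier is another matter: its median move, 1.7 kcal/mol, is at least twice the gap's, 0.5 kcal/mol; these numbers are on the change of medium alone, not on how true the continuum model is.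

Worked on this pair: a move of 0.4 kcal/mol, within the 1.3 kcal/mol that eight of ten keep; in the gas phase the two are too close to call; in the conductor-like model of acetonitrile the cyanomethyl member has the lower barrier.

How often such an estimate holds was counted on some computed cases of the class; for further cases it may hold less often.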